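Trust nothing that has yet to be checked. Begin at the reactant end of the path, with every bond as drawn: `CC[C:9]#[N+:6][CH2-:2].C1CC1[CH:5]=[CH2:4]>>CC[C:9]1=[N:6][CH2:2][C@@H:5](C2CC2)[CH2:4]1`. On the left stands `[CH2-:2][N+:6]#[C:9]CC`, where N6 stands between C9 and C2; C9 carries the ethyl group, N6 bears the positive charge and the methylene end C2 the negative one. Beside it stands `[CH2:4]=[CH:5]C1CC1`, whose alkene carbon C5 carries the cyclopropyl ring and whose alkene carbon C4 is the methylene end. On the right, `CC[C:9]1=[N:6][CH2:2][C@@H:5](C2CC2)[CH2:4]1` holds a five-membered ring. Its members are C9, N6, C2, C5 and C4. The cyclopropyl ring stays on C5 and the ethyl group on C9. As drawn, from left to right, this step is a 1,3-dipolar cycloaddition of a nitrile ylide to an alkene.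

The drawing demands this much: the new bonds C9-C4 and C2-C5 form, C9-N6 drops to a double bond, and C4-C5 drops to a single bond. Those are the drawn facts, and each further claim gets a question of its own. First the terms of every number that comes: energies are given in electronic energy at B3LYP-D3(BJ)/def2-SVP in the gas phase and a barrier is counted from the complex of the two partners, unless something else is named. Likewise, bond orders are Wiberg bond orders in the IAO basis.

How far apart are C9 and C4, and C2 and C5, near the start of the stretch in which the bonds change? 3% into the stretch of the path in which the bonds change, the electronic energy at B3LYP-D3(BJ)/def2-SVP in the gas phase stands at 5.9 kcal/mol above the complex of the two partners; C9-C4 is 2.77 Å long (bond order 0.06), C2-C5 is 3.04 Å long (0.05).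

Now the pass itself: how high is it? The calculation gives a barrier of 10.2 kcal/mol in electronic energy above the complex of the two partners at B3LYP-D3(BJ)/def2-SVP in the gas phase. Beside it stands a barrier of 11.9 kcal/mol in electronic energy above the complex of the two partners at ωB97M-V/def2-TZVP//B3LYP-D3(BJ)/def2-SVP in the gas phase. Where on the way does that transition state lie? The transition state is reached at 42% of the stretch of the path in which the bonds change. And what do the bonds say of its position? Judged by how far the bond changes have come at the transition state, 24% on average (under 40% early, over 60% late), the transition state is early; the per cent of the stretch says where it lies on the way, which is another measure.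

Which bond is to be suspected of running ahead there, C9-C4 or C2-C5? At the transition state, C9-C4 and C2-C5 are about equally far along. Does one of them pull away over the path, or do C9-C4 and C2-C5 change together? Along the path C9-C4 and C2-C5 change together. By what point has each of them made its mid-way change? C9-C4 has made half of its change by 59% of the stretch of the path in which the bonds change, and C2-C5 has made half of its change by 59% of that stretch. Along the path the bonds change in one stage.

One check remains, on C9-C4 and C2-C5 near the close of the stretch: how long are they there, and what order do they carry? 99% into the stretch of the path in which the bonds change, the electronic energy at B3LYP-D3(BJ)/def2-SVP in the gas phase stands at 45.5 kcal/mol below the complex of the two partners; C9-C4 is 1.73 Å long (bond order 0.93), C2-C5 is 1.67 Å long (0.93). The point at 99% of that stretch is not the path's end: its energy stands 20.0 kcal/mol above the minimum at the product end of the path. The step has a -65.5 kcal/mol reaction energy in electronic energy between the minima at the two ends of the path at B3LYP-D3(BJ)/def2-SVP in the gas phase. This step's reaction energy is better taken from ωB97M-V/def2-TZVP, which on the same geometries gives -73.3 kcal/mol.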